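`CC(C)/[CH:1]=[S+:3]/[O-:5].C[C:6](c1ncco1)=[CH2:7]`

On the one side, C1 carries an isopropyl group and one hydrogen and is doubly bonded to S3, which has a formal positive charge and carries O5 with a formal negative charge. On the other side, C6 carries a methyl group and an oxazole ring, and its double-bond partner C7 is a methylene end with two hydrogens. The two molecules meet in `CC(C)/[CH:1]=[S+:3]/[O-:5].C[C:6](c1ncco1)=[CH2:7]>>CC(C)[C@H:1]1[S:3][O:5][C@:6](C)(c2ncco2)[CH2:7]1`.

As drawn, from left to right, this step is a 1,3-dipolar cycloaddition of a sulfine (a thiocarbonyl oxide) to an alkene.

C1-C7 and O5-C6 are the new bonds, and the product has a ring of five atoms: C1, S3, O5, C6 and C7. C1-S3 drops to a single bond, and C7-C6 drops to a single bond.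

How high should the barrier be? The forecaster reasoned that a sulfine would be a weak dipole toward simple alkenes. The forecaster judged this alkene to be only mildly activated, and it expected a barrier that would not be low.

What of the overall energy change? The forecaster reasoned that two pi bonds would be traded for two sigma bonds. The forecaster expected the product to keep a weak sulfur-oxygen single bond and to give up the charge-separated stabilisation of the dipole. The forecaster judged the exchange to be clearly downhill overall, with a strong carbon-carbon bond among the new sigma bonds. The forecaster also assumed that gas-phase electronic energies would make the step look quite exothermic.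

Barriers are counted from the separated molecules; unless something else is named they are given in electronic energy, in the gas phase, at ωB97M-V/def2-TZVP//B3LYP-D3(BJ)/def2-SVP. The transition state computed for this step is the endo one; the exo one lies lower in energy. Endo and exo go by the alkene's methyl group here, and not by its aryl group.

For this saddle point, the calculation arrives at a barrier in electronic energy above the separated molecules at ωB97M-V/def2-TZVP//B3LYP-D3(BJ)/def2-SVP in the gas phase that comes to 15.5 kcal/mol. The blind forecast of 18.0 kcal/mol for the barrier in electronic energy above the separated molecules at ωB97M-V/def2-TZVP//B3LYP-D3(BJ)/def2-SVP in the gas phase came out 2.5 kcal/mol too high.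

That is one reading of a single saddle point, and the same structures can be evaluated with other functionals and basis sets. Across them, the barrier in electronic energy above the separated molecules in the gas phase, always with the saddle point and the minima on both sides as optimised at B3LYP-D3(BJ)/def2-SVP, comes to 3.6 kcal/mol at B3LYP-D3(BJ)/def2-SVP, 9.4 kcal/mol at M06-2X/6-311+G(d,p), 3.4 kcal/mol at PBE0-D3(BJ)/def2-SVP, 9.1 kcal/mol at ωB97X-D/def2-SVP and 15.5 kcal/mol at ωB97M-V/def2-TZVP.

Each of these readings can then be set against the one from the functional that supplied the geometries. Going from B3LYP-D3(BJ)/def2-SVP to M06-2X/6-311+G(d,p)//B3LYP-D3(BJ)/def2-SVP, in electronic energy in the gas phase, raises the barrier, counted from the separated molecules, by 5.8 kcal/mol. The second comparison concerns a range-separated functional: going from B3LYP-D3(BJ)/def2-SVP to ωB97X-D/def2-SVP//B3LYP-D3(BJ)/def2-SVP, in electronic energy in the gas phase, raises the barrier, counted from the separated molecules, by 5.4 kcal/mol. The third concerns a hybrid functional: going from B3LYP-D3(BJ)/def2-SVP to PBE0-D3(BJ)/def2-SVP//B3LYP-D3(BJ)/def2-SVP, in electronic energy in the gas phase, moves the barrier, counted from the separated molecules, by 0.2 kcal/mol, which counts as about the same.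

The step leads to the ring product. The path closes with a reaction energy in electronic energy between the minima at the two ends of the path at ωB97M-V/def2-TZVP//B3LYP-D3(BJ)/def2-SVP in the gas phase that comes to -29.8 kcal/mol. The geometry's own functional gives a reaction energy in electronic energy between the minima at the two ends of the path at B3LYP-D3(BJ)/def2-SVP in the gas phase that comes to -32.8 kcal/mol. Next comes a reaction energy in electronic energy between the separate, relaxed molecules of the two sides at ωB97M-V/def2-TZVP//B3LYP-D3(BJ)/def2-SVP in the gas phase that comes to -35.8 kcal/mol. The blind forecast of -28.0 kcal/mol for the reaction energy in electronic energy between the separate, relaxed molecules of the two sides at ωB97M-V/def2-TZVP//B3LYP-D3(BJ)/def2-SVP in the gas phase came out 7.8 kcal/mol too high.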